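Dimethoxymethyl member: `[N-:3]=[N+:1]=[O:9].COC(OC)[C:8](C)=[CH2:7]>>COC(OC)[C@:8]1(C)[O:9][N:1]=[N:3][CH2:7]1`

Tert-butoxycarbonyl member: `[N-:3]=[N+:1]=[O:9].CC(C)(C)OC(=O)[C:8](C)=[CH2:7]>>CC(C)(C)OC(=O)[C@:8]1(C)[O:9][N:1]=[N:3][CH2:7]1`

The pair shown is made of two reactions of a single class: each time, from left to right as drawn, a 1,3-dipolar cycloaddition of nitrous oxide to an alkene.

Common to the dimethoxymethyl member and the tert-butoxycarbonyl member: the left-hand side holds nitrous oxide, an open chain N3, N1, O9 with a formal negative charge on N3 and a formal positive charge on N1, plus an alkene whose terminal methylene C7 is double-bonded to C8, and C8 carries a methyl group. The right-hand side holds one neutral molecule, a ring of five atoms running O9, N1, N3, C7, C8 and back to O9. Two bonds form, the same two in both reactions: O9-C8 and N3-C7. O9-N1 drops to a single bond, and C8-C7 drops to a single bond. The one group that is changed stands on C8. In the dimethoxymethyl member it is a carbon bearing one hydrogen and two methoxy groups; in the tert-butoxycarbonyl member it is a carbonyl carbon whose second oxygen carries a tert-butyl group. On the left-hand side this group sits on an alkene carbon, C8; on the right-hand side it sits on a ring carbon, again C8, now bonded to O9. Each time, then, it is attached directly to an atom whose bonds change, and none of its own atoms has a bond that changes.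

Gas phase and electronic energy are common to the four reaction energies; lower means further towards the negative; at 1.0 kcal/mol or less apart, two reaction energies are too close to call; the same structures, those optimised at B3LYP-D3(BJ)/def2-SVP, are used at both levels; a reaction energy is, for both members, the difference between the separate, relaxed molecules of the two sides, left-hand side subtracted from right-hand side.

For the reaction energy at B3LYP/def2-SVP the calculation returns -7.1 kcal/mol for the dimethoxymethyl member and -1.1 kcal/mol for the tert-butoxycarbonyl member: a difference of 6.0 kcal/mol, and the dimethoxymethyl member lies lower.

The dimethoxymethyl member's reaction energy at B3LYP-D3(BJ)/def2-SVP amounts to -11.5 kcal/mol, the tert-butoxycarbonyl member's to -5.6 kcal/mol; the dimethoxymethyl member's reaction energy is the lower of the two, by 5.9 kcal/mol.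

Subtracting the dimethoxymethyl member's reaction energy from the tert-butoxycarbonyl member's gives the energy of a formal exchange: the tert-butoxycarbonyl member's reaction forwards, the dimethoxymethyl member's backwards.

Putting B3LYP-D3(BJ)/def2-SVP in place of B3LYP/def2-SVP shifts the dimethoxymethyl member's reaction energy by -4.4 kcal/mol and the tert-butoxycarbonyl member's by -4.5 kcal/mol; the difference between the two changes by 0.1 kcal/mol, from +6.0 kcal/mol to +5.9 kcal/mol.

For 245 counted pairs from 216 reactions of the class, 0.5 kcal/mol is the median size of a difference's change, 4.9 kcal/mol that of a reaction energy's shift; in eight pairs out of ten the change is 0.9 kcal/mol or less; 181 pairs can be ranked at B3LYP/def2-SVP, and at B3LYP-D3(BJ)/def2-SVP the ranking is unchanged in 165, reversed in none and lost, as too close, in 16; the pairs counted for the class include this pair.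

Looking ahead to the next pair of this class, the difference at B3LYP/def2-SVP is kept as the estimate at B3LYP-D3(BJ)/def2-SVP, with 0.9 kcal/mol either way covering eight cases out of ten; the lower member stays the lower in 165 of 181 pairs that can be ranked; single reaction energies are shifted at least twice as much, 4.9 kcal/mol against 0.5 kcal/mol in the median; what is measured is the change of level, not the error of either level.

Held against that rule, this pair's difference changes by 0.1 kcal/mol, within the rule's 0.9 kcal/mol; and the dimethoxymethyl member keeps the lower reaction energy from B3LYP/def2-SVP to B3LYP-D3(BJ)/def2-SVP.

How often such an estimate holds was counted on some computed cases of the class; for further cases it may hold less often.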